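`COC(=O)C[N+:5]([B-:1](F)(F)[CH2:3][CH:4]=[CH2:6])=[CH2:7]>>COC(=O)C[N:5]([B:1](F)F)[CH2:7][CH2:6][CH:4]=[CH2:3]`

`CC(C)(C)[N+:5]([B-:1](F)(F)[CH2:3][CH:4]=[CH2:6])=[CH2:7]>>CC(C)(C)[N:5]([B:1](F)F)[CH2:7][CH2:6][CH:4]=[CH2:3]`

As drawn, from left to right, either reaction is a transfer of the allyl group from boron to the imine carbon within the adduct of an allylborane with an imine, over a ring of six, giving an aminoborane.

What stays the same in the two reactions is the reacting skeleton. In the (methoxycarbonyl)methyl member and the tert-butyl member alike, B1 carries two fluorines and an allyl chain of C3, C4 and C6, attached through C3. B1 is also bonded to N5, which has a double bond to the methylene carbon C7. As drawn, N5 bears a positive formal charge and B1 a negative one. B1, C3, C4, C6, C7 and N5 are the ring of reacting atoms. C6-C7 forms and C3-B1 breaks. In the same step C6-C4 drops to a single bond, C4-C3 rises to a double bond, and N5-C7 drops to a single bond.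

The one group that is changed sits on N5. In the (methoxycarbonyl)methyl member it is a methylene carbon bearing a methyl ester; in the tert-butyl member it is a quaternary carbon bearing three methyl groups. N5 belongs to neither C6-C7 nor C3-B1; it is bonded directly to C7 and to B1, and so stands next to both.

Each product is a neutral aminoborane. Its N5 bears the varied group, a three-coordinate B1 with two fluorines, and a chain running through C7, C6 and C4 to a terminal alkene carbon, C3.

A barrier means, for both members, the height above the reactant at its lowest located minimum; both kinds of energy are computed on one set of geometries, optimised at B3LYP-D3(BJ)/def2-SVP, with the harmonic frequencies from there; all barriers here come from one level, B3LYP-D3(BJ)/def2-SVP, in the gas phase; two barriers that lie 1.0 kcal/mol or less apart count as too close to call; the free energies are for 298.15 K, each molecule taken as an ideal gas at 1 atm. Each member's transition state is a boat; the chair paths are not compared here.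

The (methoxycarbonyl)methyl member's barrier stands at 10.6 kcal/mol and the tert-butyl member's at 13.9 kcal/mol in electronic energy, a gap of 3.3 kcal/mol with the (methoxycarbonyl)methyl member as the lower.

In free energy the barrier is 12.5 kcal/mol for the (methoxycarbonyl)methyl member and 15.4 kcal/mol for the tert-butyl member, a gap of 2.9 kcal/mol with the (methoxycarbonyl)methyl member as the lower.

Going from electronic energy to free energy, the barrier of the (methoxycarbonyl)methyl member moves by +1.9 kcal/mol, that of the tert-butyl member by +1.5 kcal/mol; with its sign, as the tert-butyl member's barrier less the (methoxycarbonyl)methyl member's, the gap reads +3.3 kcal/mol and then +2.9 kcal/mol: a move of 0.4 kcal/mol.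

For the 182 pairs counted in this class, which 134 reactions make up, by size, the median move is 1.6 kcal/mol for a barrier and 0.3 kcal/mol for a gap, and eight gaps of ten move by 0.6 kcal/mol or less; taken over the 117 pairs whose gap is called in electronic energy: the same order in free energy in 106, the other order in none, too close to call in 11; this pair is among those counted.

If a further pair of this class is in question, take the gap in electronic energy as the estimate of the gap in free energy, usually to within 0.6 kcal/mol; a barrier by itself moves by 1.6 kcal/mol in the median, at least twice as far as a gap (0.3 kcal/mol); none of these numbers says how accurate the harmonic treatment is.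

The gap of this pair moves by 0.4 kcal/mol, which lies within the 0.6 kcal/mol that covers eight cases of ten; and the order stands: the lower barrier is the (methoxycarbonyl)methyl member's in electronic energy and in free energy.

How often such an estimate holds was counted on some computed cases of the class; for further cases it may hold less often.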